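Bonds to make in `CCC[C:7](=[O:6])[CH:9]=[C:3]=[O:1].FC(F)(F)[CH:2]=[O:5]>>CCC[C:7]1=[CH:9][C:3](=[O:1])[O:5][C@@H:2](C(F)(F)F)[O:6]1`: O6-C2 and C3-O5. The step drawn here, read from left to right, is a [4+2] cycloaddition of an alpha-oxoketene with a carbonyl compound to a 1,3-dioxin-4-one. Nothing breaks outright: O6-C7, C9-C3 and C2-O5 each drops to a single bond, and C7-C9 rises to a double bond. Left side, molecule one: the alpha-oxoketene has a propyl group on C7, O6 as the ketone oxygen there, one hydrogen on C9, and the ketene carbon C3 ending in O1. Molecule two is trifluoroacetaldehyde: C2 bears one hydrogen and the trifluoromethyl group, with O5 as its carbonyl oxygen. Right side, just one molecule: a six-membered ring running C7, C9, C3, O5, C2, O6. C7 and C9 are the ring alkene, with O6 on C7 as an ether oxygen that bridges to C2. C3 has O1 and O5 on it, an ester carbon. C2 has two ring oxygens, O5 and O6, plus its hydrogen and trifluoromethyl group, and it is a stereocentre, drawn as one configuration. Both levels are run on one set of geometries, from B3LYP-D3(BJ)/def2-SVP; by reaction energy is meant the difference between the separate, relaxed molecules of the two sides; electronic energies in the gas phase are used throughout. From M06-2X/def2-TZVP to ωB97M-V/def2-TZVP this step's reaction energy goes from -35.1 kcal/mol to -33.4 kcal/mol: a shift of +1.7 kcal/mol. Over 473 counted steps of this class, the shift has a median of +1.9 kcal/mol, eight of ten from +1.2 kcal/mol to +2.5 kcal/mol; this step is among those counted and lies inside that span. Given a further step of the class, the reaction energy at ωB97M-V/def2-TZVP is estimated as the one at M06-2X/def2-TZVP plus 1.9 kcal/mol, give or take 0.7 kcal/mol, that span's farthest reach from its median; the margin tells how well the one level can stand in for the other in this class, not how accurate either is. On this step: -35.1 kcal/mol plus 1.9 kcal/mol gives -33.2 kcal/mol, against -33.4 kcal/mol at ωB97M-V/def2-TZVP, a gap of 0.2 kcal/mol, inside the margin.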